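The trifluoromethyl member: `COC(=O)[C:6]1=[C:1](C(F)(F)F)[N:8](C)[C:7](=[O:4])[C:2]1=O>>COC(=O)[C:6](/[C:1](C(F)(F)F)=[N:8]/C)=[C:2]=O.[C-:7]#[O+:4]`

The phenyl member: `COC(=O)[C:6]1=[C:1](c2ccccc2)[N:8](C)[C:7](=[O:4])[C:2]1=[O:5]>>COC(=O)[C:6](/[C:1](c1ccccc1)=[N:8]/C)=[C:2]=[O:5].[C-:7]#[O+:4]`

As drawn, from left to right, either reaction is a loss of carbon monoxide from a pyrrole-2,3-dione to an imidoylketene.

Same in both members: each reactant is built on a five-membered ring of one nitrogen and four carbons. Going round it: N8 carries a methyl group, C7 is a carbonyl carbon bearing O4, C2 is a ketone carbon, C6 carries the methyl ester, and C1 carries the varied group, with a double bond from C1 to C6 closing off that side of the ring. Two bonds break, N8-C7 and C7-C2, which opens the ring and sends C7 off with O4. As drawn, no bond forms between atoms that were unbonded. In the same step N8-C1 rises to a double bond, C6-C1 drops to a single bond, C2-C6 rises to a double bond, and C7-O4 becomes the triple bond of carbon monoxide.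

The one thing changed is the group on C1: trifluoromethyl in the trifluoromethyl member, a phenyl ring in the phenyl member. Note for later: C1 breaks no bond, but the group sits directly on it, and C1 is the atom shared by N8-C1 and C6-C1, with N8 right next to it.

Products, each reaction: carbon monoxide and an open-chain imidoylketene. In the ketene, C6 still carries the methyl ester and C1 still bears its group, now as the imine carbon, and N8 keeps its methyl group.

Every barrier below is computed at B3LYP-D3(BJ)/def2-SVP in the gas phase; the two barriers have one kind of zero: the reactant at its lowest located minimum; one set of geometries, from B3LYP-D3(BJ)/def2-SVP, serves both kinds of energy, and the harmonic frequencies come from there too; two barriers that lie 1.0 kcal/mol or less apart count as too close to call; a free energy here means 298.15 K and an ideal gas at 1 atm for every molecule.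

In electronic energy the barrier is 43.3 kcal/mol for the trifluoromethyl member and 46.0 kcal/mol for the phenyl member; the gap is 2.7 kcal/mol, and the lower barrier is the trifluoromethyl member's.

The trifluoromethyl member's barrier stands at 39.3 kcal/mol and the phenyl member's at 41.7 kcal/mol in free energy: the two lie 2.4 kcal/mol apart, and the trifluoromethyl member has the lower barrier.

Between electronic energy and free energy the two barriers move by -4.0 kcal/mol (the trifluoromethyl member) and -4.3 kcal/mol (the phenyl member); the phenyl member's barrier less the trifluoromethyl member's makes a gap of +2.7 kcal/mol before the change and of +2.4 kcal/mol after, a move of 0.3 kcal/mol.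

For the 202 pairs counted in this class, which 139 reactions make up, the median size of a barrier's move is 4.6 kcal/mol, that of a gap's move 0.3 kcal/mol; 0.8 kcal/mol or less holds for eight of ten gaps; of the 139 pairs whose gap is called in electronic energy, the order is kept in free energy by 133, turned round by none and too close to call for 6; the count holds this pair too.

Turning to a further pair of the class, the gap in electronic energy stands for the gap in free energy, give or take 0.8 kcal/mol in eight cases of ten; the barriers themselves move at least twice as far: 4.6 kcal/mol in the median against 0.3 kcal/mol; how true the harmonic treatment is lies outside these numbers.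

Worked on this pair: a move of 0.3 kcal/mol, within the 0.8 kcal/mol that eight of ten keep; and the order stands: the lower barrier is the trifluoromethyl member's in electronic energy and in free energy.

How often such an estimate holds was counted on some computed cases of the class; for further cases it may hold less often.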